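In the reaction `CC(=O)[N:6]=[S@:7](c1ccco1)[CH2:3][C:9](C)=[CH2:5]>>CC(=O)[N:6]([CH2:5][C:9](C)=[CH2:3])[S:7]c1ccco1`, the sulfur S7 of the reactant is bonded to three partners: a furan ring, joined through the ring carbon next to the ring oxygen; N6, through a double bond; and the methylene carbon C3. N6 carries an acetyl group. C3 is bonded to C9, which holds a methyl group and a double bond to the terminal methylene carbon C5. S7 is drawn as a stereocentre.

The step drawn here, read from left to right, is a [2,3] rearrangement of an allyl sulfilimine to an N-allyl sulfenamide.

The reacting atoms form an open chain of five, C5, C9, C3, S7 and N6, with C5 and N6 at its ends. The new bond C5-N6 forms between the terminal methylene carbon and the acetyl-bearing nitrogen, and C3-S7 breaks. C5-C9 drops to a single bond, and C9-C3 rises to a double bond. In the product `[CH2:3]=[C:9](C)[CH2:5][N:6]([S:7]c1ccco1)C(C)=O`, C3 is the terminal methylene carbon of the alkene, N6 bears C5 as a new substituent, and the sulfur-nitrogen bond is single. S7 is two-coordinate and is no longer a stereocentre.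

Barriers from the reactant at its lowest located minimum, in electronic energy, in the gas phase, on geometries optimised at B3LYP-D3(BJ)/def2-SVP. -1.6 kcal/mol: by so much this step's barrier moves from B3LYP/def2-SVP, 14.3 kcal/mol, to B3LYP-D3(BJ)/def2-SVP, 12.7 kcal/mol. In its class, 70 steps computed alike, the same change comes to -2.0 kcal/mol in the median and to between -3.3 kcal/mol and -0.8 kcal/mol in eight of ten: this step lies inside that span. In eight of ten or more of these steps the class's median, added to the barrier at B3LYP/def2-SVP, gave the barrier at B3LYP-D3(BJ)/def2-SVP to within 1.3 kcal/mol: on a next step of the class computed alike allow for that much. Taken as it is, this step's barrier at B3LYP/def2-SVP misses the one at B3LYP-D3(BJ)/def2-SVP by 1.6 kcal/mol; the median puts the sum at 12.3 kcal/mol, a distance of 0.4 kcal/mol: within the allowance. This step is itself among the 70 steps counted. With the geometries unchanged, a better level, ωB97M-V/def2-TZVP, gives this step a barrier of 23.1 kcal/mol.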